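`Fc1ccccc1[C:2]#[N+:8][O-:6].C[C:3]1=[CH:1]C1`

Two bonds have to be made and none has to be broken outright: C2-C3 forms, joining carbon to carbon between the two molecules, and O6-C1 forms, joining oxygen to carbon. In the same step C2-N8 goes from a triple bond to a double bond, and C3-C1 drops to a single bond.

One molecule is ortho-fluorobenzonitrile oxide, `[O-:6][N+:8]#[C:2]c1ccccc1F`. Its working part is a chain of three atoms, C2, N8 and O6. N8, in the middle, carries a formal positive charge, and O6, at the end of the chain, carries a formal negative charge. C2, at the other end, bears a benzene ring. That ring has one fluorine, on the ring carbon next to the one joined to C2, and its other four free positions carry hydrogen.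

The other molecule is methylcyclopropene, `C[C:3]1=[CH:1]C1`. This is a three-membered carbon ring made up of C3, C1 and a methylene carbon, with the ring's double bond between C3 and C1. C3 bears a methyl group and C1 bears one hydrogen.

The product, `C[C@:3]12C[C@H:1]1[O:6][N:8]=[C:2]2c1ccccc1F`, is a bicycle. A new five-membered ring runs through C2, C3, C1, O6 and N8, and it shares C3 and C1 with the three-membered ring, which stays closed. The fluorophenyl ring stays on C2, outside the new ring. The methyl group stays on C3, which now has four carbon neighbours: the methyl carbon, the methylene carbon, C1 and C2. C1 keeps its hydrogen and now has O6 as a neighbour. No hydrogen moves, and the formal charges on N8 and O6 are gone from the drawing.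

With every reacting atom labelled, the whole change reads `Fc1ccccc1[C:2]#[N+:8][O-:6].C[C:3]1=[CH:1]C1>>C[C@:3]12C[C@H:1]1[O:6][N:8]=[C:2]2c1ccccc1F`.

54 reactions that we have computed ourselves make up a card of this reaction's class: each, as drawn, a 1,3-dipolar cycloaddition of a nitrile oxide to an alkene, each with a path that joins its two ends; all of them pair a nitrile oxide with a cyclopropene. A barrier counts from the separated molecules; all energies are electronic, at ωB97M-V/def2-TZVP//B3LYP-D3(BJ)/def2-SVP in the gas phase. Eight of ten barriers of the card lie between 8.6 kcal/mol and 12.7 kcal/mol; the median is 9.7 kcal/mol. The card's test on itself: each member is left out in turn and given the median of the others; the mean absolute error is 1.4 kcal/mol, and 70% of the estimates lie within two kcal/mol. This reaction's own estimate, made without it, is 9.7 kcal/mol. The calculation gives a barrier of 11.8 kcal/mol. Among the card's barriers this one lies inside the span that holds eight of ten. At 2.1 kcal/mol too low, the estimate's miss is larger than the card's mean error of 1.4 kcal/mol. At the saddle point, C2-C3 measures 2.26 Å to 2.31 Å in eight of ten of the card's reactions, 2.28 Å by the card's estimate and 2.29 Å in the calculation; O6-C1 measures 2.35 Å to 2.52 Å in eight of ten of the card's reactions, 2.43 Å by the card's estimate and 2.35 Å in the calculation. The saddle point is early, judged by how far the bond changes have come.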